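`CC(=O)O[CH2:9][CH2:5][Se@:4](C)=[O:1]`

The question is which bonds change in this step, between which atoms, what barrier two kinds of calculation give it, and what that says for a next step of its class. As drawn, C9 carries an acetoxy group and C5 carries the selenium atom Se4, which bears a methyl group and the oxide oxygen O1: `CC(=O)O[CH2:9][CH2:5][Se@:4](C)=[O:1]>>CC(=O)O[CH:9]=[CH2:5].C[Se:4][OH:1]`. The step drawn here, read from left to right, is a selenoxide syn elimination.

The reactant `CC(=O)O[CH2:9][CH2:5][Se@:4](C)=[O:1]` is an open chain of two carbons with a heteroatom at each end: the ester oxygen on C9 and Se4 on C5. C9 and C5 are methylene carbons joined by a single bond, and one of the two hydrogens on C9 is named H9. Se4 is drawn as a stereocentre with three groups on it: C5, the methyl group and the doubly bonded O1. O1 has no other neighbour. The acetyl part of the ester is drawn alike on both sides of the arrow, and none of its bonds changes.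

H9 passes from carbon to oxygen: the H9-C9 bond breaks and the H9-O1 bond forms. The C5-Se4 bond breaks as well, and this detaches the selenium fragment from the carbon chain. At the saddle point the reacting atoms H9, O1, Se4, C5 and C9 form a ring of five atoms. New in the products are a double bond between C9 and C5 in the vinyl ester `[CH2:5]=[CH:9]OC(C)=O`, and, in `C[Se:4][OH:1]`, a single bond from Se4, still bearing its methyl group, to O1, which now bears the former H9.

Both barriers are electronic energies in the gas phase, counted from the reactant at its lowest located minimum, on geometries from B3LYP-D3(BJ)/def2-SVP. This step's barrier is 22.3 kcal/mol at B3LYP-D3(BJ)/def2-SVP and 31.5 kcal/mol at ωB97M-V/def2-TZVP: it moves by +9.2 kcal/mol. In its class, 35 steps computed alike, the same change comes to +7.7 kcal/mol in the median and to between +6.2 kcal/mol and +8.5 kcal/mol in eight of ten: this step lies over the upper end of that span. In eight of ten or more of these steps the class's median, added to the barrier at B3LYP-D3(BJ)/def2-SVP, gave the barrier at ωB97M-V/def2-TZVP to within 1.5 kcal/mol: on a next step of the class computed alike allow for that much. On this step itself 22.3 kcal/mol with the median added gives 30.0 kcal/mol, 1.5 kcal/mol from the 31.5 kcal/mol at ωB97M-V/def2-TZVP: within that allowance; that allowance is the span's longer side: a step can lie beyond the nearer end of the span and within the allowance; taken as it is, the barrier at B3LYP-D3(BJ)/def2-SVP misses that at ωB97M-V/def2-TZVP by 9.2 kcal/mol; this step is one of the 35 steps counted.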